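What sits at the reacting atoms of `N#Cc1ccc([N+:7](=[CH2:9])[CH-:5]/[CH:1]=[CH:2]\[CH3:6])cc1>>N#Cc1ccc([N:7]([CH3:9])/[CH:5]=[CH:1]\[CH:2]=[CH2:6])cc1`? C6 is the carbon of a methyl group on C2, and it holds H6. C9 is a methylene carbon on N7.

The step drawn here, read from left to right, is a [1,6] shift of hydrogen from a methyl group, cis to the dipole on the far carbon of the vinyl group, to the methylene end of a vinyl azomethine ylide, giving an N-methyl-1-aminodiene.

What else does the reactant carry around these atoms? N7 has a formal positive charge and a double bond to C9; its other two bonds go to C5 and to a benzene ring with a cyano group para to N7. C5 has a formal negative charge and one hydrogen, and it is joined to C1. C1 and C2 share a double bond.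

Which bonds change? H6-C6 breaks and H6-C9 forms. N7-C9 drops to a single bond, and C2-C1 drops to a single bond. C6-C2 rises to a double bond, and C1-C5 rises to a double bond.

What is new in the product `[CH2:6]=[CH:2]/[CH:1]=[CH:5]\[N:7]([CH3:9])c1ccc(C#N)cc1`? N7 is neutral and bears a methyl group made from C9, C5 carries no charge, and C6 is a terminal methylene carbon.

Gas phase, electronic energies, barriers from the reactant at its lowest located minimum; the geometries come from B3LYP-D3(BJ)/def2-SVP. This step's barrier reads 6.9 kcal/mol at B3LYP/def2-SVP and 4.8 kcal/mol at B3LYP-D3(BJ)/def2-SVP, a move by -2.1 kcal/mol. In its class 127 steps are computed alike, median move -1.5 kcal/mol; eight of ten moves range from -2.2 kcal/mol to -0.2 kcal/mol: this step lies inside that span. The barrier at B3LYP-D3(BJ)/def2-SVP of a next step computed alike is estimated by its barrier at B3LYP/def2-SVP with the class's median added, give or take 1.3 kcal/mol: eight of ten or more of the counted steps lay inside. This step's own barriers, 6.9 kcal/mol at B3LYP/def2-SVP and 4.8 kcal/mol at B3LYP-D3(BJ)/def2-SVP, differ by 2.1 kcal/mol; counting the median in, the sum is 5.4 kcal/mol, the distance 0.6 kcal/mol: within the allowance. This step is itself among the 127 steps counted.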